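Note to self, start at the reactant end, with every bond still as drawn on the left: `CC(C)/[CH:3]=[S+:9]/[O-:2].C1COC([C:5]#[CH:1])O1>>CC(C)[C@H:3]1[S:9][O:2][C:5](C2OCCO2)=[CH:1]1`.

Two separate molecules stand on that side. In `CC(C)/[CH:3]=[S+:9]/[O-:2]`, C3 carries the isopropyl group and one hydrogen and is double-bonded to S9. S9 has the formal plus charge, and O2, singly bonded to S9, has the formal minus charge. In `C1COC([C:5]#[CH:1])O1`, C5 and C1 share the triple bond. C1 carries the terminal hydrogen, and C5 carries a five-membered ring with two oxygen atoms in it.

The step drawn here, read from left to right, is a 1,3-dipolar cycloaddition of a sulfine (a thiocarbonyl oxide) to an alkyne.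

Now the right side, `CC(C)[C@H:3]1[S:9][O:2][C:5](C2OCCO2)=[CH:1]1`. Two bonds form, C3-C1 and O2-C5. C3, S9, O2, C5 and C1 make up a new five-membered ring, so C3-S9 drops to a single bond. C1-C5 is drawn triple on the left and double on the right. C1 keeps its hydrogen, and C5 keeps the oxygen ring and now also carries O2. C3 still has its isopropyl group and its hydrogen. The formal charges on S9 and O2 are gone from the drawing.

Conventions for everything below: the level is B3LYP-D3(BJ)/def2-SVP in the gas phase and the energies are given in electronic energy, unless something else is named; a barrier is counted from the complex of the two partners. Also, the bond orders are of Wiberg's kind, in the IAO basis.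

Where do the atoms of the two new bonds, C3 and C1, O2 and C5, stand on the way up? 25% into the stretch of the path in which the bonds change, the electronic energy at B3LYP-D3(BJ)/def2-SVP in the gas phase stands at 15.8 kcal/mol above the complex of the two partners; C3-C1 is 2.35 Å long (bond order 0.18), O2-C5 is 2.36 Å long (0.14).

Where does the transition state lie? The transition state comes at 38% of the stretch of the path in which the bonds change.

How high is it? The calculation puts the transition state at a barrier of 17.7 kcal/mol in electronic energy above the complex of the two partners at B3LYP-D3(BJ)/def2-SVP in the gas phase. Right beside it goes a barrier of 24.5 kcal/mol in electronic energy above the complex of the two partners at ωB97M-V/def2-TZVP//B3LYP-D3(BJ)/def2-SVP in the gas phase.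

How far have the bond changes come at that point? Judged by how far the bond changes have come at the transition state, 29% on average (under 40% early, over 60% late), the transition state is early; the per cent of the stretch says where it lies on the way, which is another measure.

One plain statement for the whole path: along the path the bonds change in one stage.

Back to C3-C1 and O2-C5, this time on the product side of the transition state. 73% into the stretch of the path in which the bonds change, the electronic energy at B3LYP-D3(BJ)/def2-SVP in the gas phase stands at 7.9 kcal/mol below the complex of the two partners; C3-C1 is 1.75 Å long (bond order 0.87), O2-C5 is 1.81 Å long (0.73).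

At 73% of that stretch the path is not yet at its end: the energy there lies 53.9 kcal/mol above the minimum at the product end of the path. The calculation gives a reaction energy in electronic energy between the minima at the two ends of the path at B3LYP-D3(BJ)/def2-SVP in the gas phase that comes to -61.8 kcal/mol. Oxidised sulfur needs a larger basis than def2-SVP. B3LYP-D3(BJ)/def2-SVP puts this step's reaction energy too low: on the same geometries ωB97M-V/def2-TZVP gives -52.0 kcal/mol.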